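`CS[C:9]([O:8][C@@H:5](C(F)(F)F)[CH2:1]C)=[S:6]`

In the drawn reactant, C5 carries the trifluoromethyl group and the oxygen O8, and its neighbour C1 carries a methyl group and the hydrogen H1. O8 is joined to C9, which also bears the doubly bonded sulfur S6 and a second sulfur with a methyl group on it. The step is drawn as `CS[C:9]([O:8][C@@H:5](C(F)(F)F)[CH2:1]C)=[S:6]>>C/[CH:1]=[CH:5]\C(F)(F)F.CS[C:9](=[O:8])[SH:6]`. As drawn, from left to right, this step is a Chugaev elimination.

Three bonds are drawn to change: H1-S6 forms, while H1-C1 and C5-O8 break. In the same step, C1-C5 rises to a double bond, O8-C9 rises to a double bond, and C9-S6 drops to a single bond. The atoms H1, S6, C9, O8, C5 and C1 form a ring of six atoms at the transition state.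

From the structures one would expect a single cyclic transition state with no intermediate, and the forecaster concluded that the path would run in one stage. The forecaster reasoned that the trifluoromethyl group on C5 would disfavour positive charge there as C5-O8 stretched. It judged that partial negative charge on C1 would cost less. The forecaster concluded that H1-S6 would change before C5-O8. The forecaster pictured a transition state roughly midway between reactant and product. The forecaster argued that a carbon-hydrogen bond and a carbon-oxygen bond would both weaken before the new pi bond formed, and it reasoned that the trifluoromethyl group and the cis geometry would add to the barrier.

A quantitative account needs a convention: the level is B3LYP-D3(BJ)/def2-SVP in the gas phase and the energies are given in electronic energy, unless something else is named; a barrier is counted from the minimum at the reactant end of the path. The bond orders are of Wiberg's kind, in the IAO basis. On the climb, attention belongs on H1, S6, C1, C5 and O8: 27% into the stretch of the path in which the bonds change, the electronic energy at B3LYP-D3(BJ)/def2-SVP in the gas phase stands at 32.4 kcal/mol above the minimum at the reactant end of the path; H1-S6 is 2.04 Å long (bond order 0.11), H1-C1 is 1.11 Å long (0.80), C5-O8 is 1.76 Å long (0.69).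

Where does the transition state lie? The transition state comes at 55% of the stretch of the path in which the bonds change. The blind forecast that the transition state would be central holds: judged by how far the bond changes have come at the transition state, 45% on average (under 40% early, over 60% late), the transition state is central; the per cent of the stretch says where it lies on the way, which is another measure. The height of the saddle comes out as a barrier of 47.1 kcal/mol in electronic energy above the minimum at the reactant end of the path at ωB97M-V/def2-TZVP//B3LYP-D3(BJ)/def2-SVP in the gas phase. The path itself has a barrier of 40.1 kcal/mol in electronic energy above the minimum at the reactant end of the path at B3LYP-D3(BJ)/def2-SVP in the gas phase. The blind forecast of 39.0 kcal/mol for the barrier in electronic energy above the minimum at the reactant end of the path at B3LYP-D3(BJ)/def2-SVP in the gas phase was 1.1 kcal/mol too low, which counts as a hit.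

Do the bonds change together or one after the other? C5-O8 is half changed at 47% of the stretch of the path in which the bonds change; H1-C1 is half changed at 59% of that stretch; H1-S6 is half changed at 61% of that stretch. In the optimised saddle structure, C5-O8 is further along than H1-C1 at the transition state. Concerning the sequence, the blind forecast that H1-S6 would change before C5-O8 along the path is one that the numbers lean against: they put C5-O8 ahead, though not by enough on every measure for a firm call. The forecast that the path would run in one stage holds: the path has a single stage.

The bonds to read on the other side of the saddle are again H1-S6, H1-C1 and C5-O8: 76% into the stretch of the path in which the bonds change, the electronic energy at B3LYP-D3(BJ)/def2-SVP in the gas phase stands at 29.9 kcal/mol above the minimum at the reactant end of the path; H1-S6 is 1.38 Å long (bond order 0.83), H1-C1 is 1.72 Å long (0.12), C5-O8 is 2.15 Å long (0.10). At 76% of that stretch the path is not yet at its end: the energy there lies 22.5 kcal/mol above the minimum at the product end of the path. The calculation gives a reaction energy in electronic energy between the minima at the two ends of the path at B3LYP-D3(BJ)/def2-SVP in the gas phase that comes to 7.4 kcal/mol.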